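`O=C1/C(=C\c2ccncc2)[C@@H](c2cc[c:4]([Br:1])cc2)Cn2cccc21.[Cu:3]<-1([N:2]2CCCC2=O)<-[n]2ccccc2-c2cccc[n]21`

A: The organic partner is an aryl bromide that reacts at C4, the benzene carbon bonded to Br1; that benzene ring also carries a ring fused to a pyrrole, and this fused ring holds a ketone and an alkene with a pyridyl group.

B: Show me the step.

A: Here it is: `O=C1/C(=C\c2ccncc2)[C@@H](c2cc[c:4]([Br:1])cc2)Cn2cccc21.[Cu:3]<-1([N:2]2CCCC2=O)<-[n]2ccccc2-c2cccc[n]21>>[Cu:3]<-1([N:2]2C(=O)CCC2)([Br:1])(<-[n]2c(-c3cccc[n]31)cccc2)[c:4]1ccc([C@H]2Cn3c(C(/C2=C\c2ccncc2)=O)ccc3)cc1`. Both geometries and energies were taken from a neural network potential named OrbMol v2. The complex was taken as a singlet throughout.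

B: What sits on the metal?

A: In the starting complex Cu3 carries bipyridine and a deprotonated pyrrolidinone. N2 is the ring nitrogen of that pyrrolidinone, bonded to Cu3 and to the carbonyl carbon.

B: And the aryl bromide?

A: At the start the two molecules lie together as a single complex. The aryl halide is not yet bound to Cu3 at the start, and its approach is part of the climb.

B: What kind of step is this?

A: As drawn, the step is an oxidative addition of an aryl halide to a neutral copper complex. As the drawing has it, Cu3-C4 and Cu3-Br1 form while C4-Br1 breaks. This is a single step of the cycle, from a complex taken as formed.

B: Tell me the forecast.

A: The forecaster had the drawing, the kind of step, the method and a note on the starting form, but no number. The forecaster saw an electron-rich copper centre whose amide nitrogen N2 pushed up the filled metal orbitals and helped Cu3 feed the antibonding orbital of C4-Br1, although the ring carbonyl withdrew some of that density. It then weighed the deep, stable filled shell of copper, which resists giving up its electrons, and pictured a late top of the barrier shared among Cu3, C4 and Br1, at a high cost. It reasoned that a bromide was harder to break than an iodide, that the remote alkyl substituent gave the aryl ring little activation, and that dispersion contact at the start was partly lost on the way up. The final form looked crowded, with a weak bond to the bipyridine opposite the aryl group, and its new bonds seemed unable to repay the broken bond and the oxidation of the metal, which left the step clearly uphill. At the top of the barrier the forecaster took Cu3-C4 to be almost formed and C4-Br1 to be substantially stretched.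

B: And the calculation?

A: OrbMol v2 aims to copy ωB97M-V/def2-TZVPD; a small network taught at that level on similar steps corrected the electronic energies. The electronic energies hold no zero-point energy. Gas-phase electronic energy is meant, measured from the starting minimum. The step takes a climb of 26.8 kcal/mol to the saddle point. Only one starting arrangement and conformer of the partners was followed. The second minimum sits 19.8 kcal/mol above the first.

B: How did the forecast fare on the energies?

A: The guess of 31.0 kcal/mol for the barrier ended up 4.2 kcal/mol too high. On the end minus the start the forecaster said 14.0 kcal/mol, which is 5.8 kcal/mol too low.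

B: And the geometry?

A: In the starting form C4-Br1 is 1.90 Å, at the top of the barrier 2.22 Å, in the final form 3.12 Å. Cu3-C4 is 2.05 Å at the top of the barrier and 1.89 Å in the final form. Cu3-Br1 is 2.37 Å at the top of the barrier and 2.35 Å in the final form. Cu3-N2 is 1.96 Å at the top of the barrier and 1.89 Å in the final form. At the top of the barrier the angle C4-Cu3-Br1 is 60°, in the final form 94°. The angle N2-Cu3-C4 is 98° at the top of the barrier and 81° in the final form.

B: How did the forecast lengths fare?

A: The forecast of 2.00 Å for Cu3-C4 at the saddle point turned out 0.05 Å too short. For C4-Br1 at the transition state the guess, 2.22 Å, equals what was computed.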